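`O=[C:4]=[C:7](F)F.CC[C:3]#[C:2]F`

Two new bonds, C7-C2 and C4-C3, are what this step has to make: `O=[C:4]=[C:7](F)F.CC[C:3]#[C:2]F>>CC[C:3]1=[C:2](F)[C:7](F)(F)[C:4]1=O`. C7-C4 drops to a single bond and C3-C2 goes from a triple to a double bond. In the drawn product, C2, C3, C4 and C7 form a four-membered ring: C4 carries the carbonyl oxygen, C7 two fluorines, C2 one fluorine and C3 the ethyl group.

As drawn, from left to right, this step is a [2+2] cycloaddition of a ketene with an alkyne to a cyclobutenone.

How high is the barrier of this step? And what becomes of that number when the kind of energy or the level of theory is changed, with the saddle point left as it is?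

Unless something else is named, barriers are counted from the separated molecules and given in electronic energy, in the gas phase, at ωB97M-V/def2-TZVP//B3LYP-D3(BJ)/def2-SVP. Counted in this way, the calculation assigns the step a barrier of 8.4 kcal/mol above the separated molecules, in electronic energy at ωB97M-V/def2-TZVP//B3LYP-D3(BJ)/def2-SVP in the gas phase.

What does the first correction to the bare electronic energy do? Zero-point energy is the vibrational energy that a molecule retains even in its lowest vibrational state. With this term included, the step has a barrier of 8.8 kcal/mol above the separated molecules, in electronic energy with zero-point energy at ωB97M-V/def2-TZVP//B3LYP-D3(BJ)/def2-SVP in the gas phase. As a shift, going from electronic energy to electronic energy with zero-point energy at B3LYP-D3(BJ)/def2-SVP in the gas phase moves the barrier, counted from the separated molecules, by 0.4 kcal/mol: the two values count as about the same.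

And in enthalpy? Here the step shows a barrier of 8.5 kcal/mol above the separated molecules, in enthalpy at ωB97M-V/def2-TZVP//B3LYP-D3(BJ)/def2-SVP in the gas phase. The matching shift reads differently only in its size: going from electronic energy to enthalpy at B3LYP-D3(BJ)/def2-SVP in the gas phase moves the barrier, counted from the separated molecules, by 0.1 kcal/mol: the two values count as about the same.

Where does free energy place the same saddle point? The harmonic treatment gives a barrier of 20.2 kcal/mol above the separated molecules, in free energy (harmonic, 1 atm) at ωB97M-V/def2-TZVP//B3LYP-D3(BJ)/def2-SVP in the gas phase. Put as a shift, going from electronic energy to free energy (harmonic, 1 atm) at B3LYP-D3(BJ)/def2-SVP in the gas phase raises the barrier, counted from the separated molecules, by 11.8 kcal/mol.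

Does the treatment of the low modes matter? Handled after Grimme, they give a barrier of 21.2 kcal/mol above the separated molecules, in free energy (low modes after Grimme, 1 atm) at ωB97M-V/def2-TZVP//B3LYP-D3(BJ)/def2-SVP in the gas phase. In terms of the shift, going from electronic energy to free energy (low modes after Grimme, 1 atm) at B3LYP-D3(BJ)/def2-SVP in the gas phase raises the barrier, counted from the separated molecules, by 12.8 kcal/mol.

What remains is the standard state. The harmonic treatment, with the new standard state, comes to a barrier of 18.4 kcal/mol above the separated molecules, in free energy (harmonic, 1 M) at ωB97M-V/def2-TZVP//B3LYP-D3(BJ)/def2-SVP in the gas phase. Its shift is plain as well: going from electronic energy to free energy (harmonic, 1 M) at B3LYP-D3(BJ)/def2-SVP in the gas phase raises the barrier, counted from the separated molecules, by 10.0 kcal/mol. With the low modes after Grimme, the same standard state brings a barrier of 19.3 kcal/mol above the separated molecules, in free energy (low modes after Grimme, 1 M) at ωB97M-V/def2-TZVP//B3LYP-D3(BJ)/def2-SVP in the gas phase. Here too there is a shift: going from electronic energy to free energy (low modes after Grimme, 1 M) at B3LYP-D3(BJ)/def2-SVP in the gas phase raises the barrier, counted from the separated molecules, by 10.9 kcal/mol.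

Now the method and basis set, with the structures held fixed. Side by side, one set of structures, the saddle point and the minima on both sides as optimised at B3LYP-D3(BJ)/def2-SVP, gives a barrier in electronic energy above the separated molecules in the gas phase of 3.8 kcal/mol at B3LYP-D3(BJ)/def2-SVP, 5.6 kcal/mol at B3LYP-D3(BJ)/def2-TZVP, 7.5 kcal/mol at M06-2X/6-311+G(d,p), 8.7 kcal/mol at M06-2X/def2-TZVP and 8.4 kcal/mol at ωB97M-V/def2-TZVP.

How does each of these stand against the level of the geometry? For the larger basis set with the same functional, going from B3LYP-D3(BJ)/def2-SVP to B3LYP-D3(BJ)/def2-TZVP//B3LYP-D3(BJ)/def2-SVP, in electronic energy in the gas phase, raises the barrier, counted from the separated molecules, by 1.8 kcal/mol. On a change of functional, going from B3LYP-D3(BJ)/def2-SVP to M06-2X/6-311+G(d,p)//B3LYP-D3(BJ)/def2-SVP, in electronic energy in the gas phase, raises the barrier, counted from the separated molecules, by 3.7 kcal/mol. With the def2-TZVP basis, going from B3LYP-D3(BJ)/def2-SVP to M06-2X/def2-TZVP//B3LYP-D3(BJ)/def2-SVP, in electronic energy in the gas phase, raises the barrier, counted from the separated molecules, by 4.9 kcal/mol.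

Where does the step lead?

The path has a -82.0 kcal/mol reaction energy between the minima at the two ends of the path, in electronic energy at B3LYP-D3(BJ)/def2-SVP in the gas phase.

It also has a -85.5 kcal/mol reaction energy between the minima at the two ends of the path, in electronic energy at ωB97M-V/def2-TZVP//B3LYP-D3(BJ)/def2-SVP in the gas phase.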